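Bonds to make and break in `C=[C:8]=[O:6].O=[C:7]=[CH:3]Br>>C=[C:8]1[O:6][C:7](=O)[C@@H:3]1Br`: C3-C8 and C7-O6 are the new ones, and none is gone outright. As drawn, from left to right, this step is a [2+2] cycloaddition of two ketenes to a 4-alkylidene beta-lactone (the diketene type). On the left, `C=[C:8]=[O:6]` is the parent ketene, with C8 doubly bonded to O6 and to a methylene carbon. Its partner `O=[C:7]=[CH:3]Br` is bromoketene, with C3 doubly bonded to C7. On the right, both have become the single molecule `C=[C:8]1[O:6][C:7](=O)[C@@H:3]1Br`, whose four-membered ring runs C3, C8, O6, C7. C3-C7 drops to a single bond. C8-O6 drops to a single bond as well. Outside the ring, C8 carries the methylene carbon through a double bond and C7 carries a carbonyl oxygen. C3 bears the bromine and one hydrogen, and it is drawn as a stereocentre with a defined configuration. All energies are electronic energies in the gas phase; reaction energies are differences between the separate, relaxed molecules of the two sides; only the level of the energy changes: the geometries are those of B3LYP-D3(BJ)/def2-SVP. This step's reaction energy reads -28.1 kcal/mol at M06-2X/def2-TZVP and -29.5 kcal/mol at ωB97M-V/def2-TZVP; that is a shift of -1.4 kcal/mol. Within the class, over 134 counted steps, the median shift is -1.9 kcal/mol and eight of ten fall between -2.5 kcal/mol and -1.3 kcal/mol; not among those counted, this step lies inside that span. On a further step of the class, the class's rule gives its reaction energy at ωB97M-V/def2-TZVP as the one at M06-2X/def2-TZVP less 1.9 kcal/mol, with a margin of 0.6 kcal/mol, that span's farthest reach from its median; it is the shift's spread that the margin measures: how near either level comes to the true value is another matter. Applied to this step, the rule turns -28.1 kcal/mol into -30.0 kcal/mol (less 1.9 kcal/mol), where ωB97M-V/def2-TZVP gives -29.5 kcal/mol; the difference, 0.5 kcal/mol, is inside the margin.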